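Notes to self on one step, reading it from the drawing. As drawn: `c1(c(nc(C)c(c1C)O)Nc1c2ccccc2c[n:9]c1)C.[CH3:2][Br:8]>>c1c2c(c[n+:9]([CH3:2])cc2Nc2c(c(C)c(c(C)n2)O)C)ccc1.[Br-:8]`.

What sits around the reacting atoms? N9 is a ring nitrogen in a six-membered ring fused to a second six-membered carbon ring. Both of its ring neighbours are carbons carrying hydrogen, and no other group stands on either one. The bridging amine nitrogen is attached at the ring carbon beyond one of those neighbours. The hydroxyl group and the three methyl groups all sit on the other heteroarene ring, reached through that bridge. C2 is a plain methyl carbon, bearing three hydrogens and Br8.

The change drawn is an SN2 attack on an alkyl halide by the ring nitrogen of a pyridine-type heteroarene.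

N9-C2 forms and C2-Br8 breaks. In the product N9 carries a formal positive charge and Br8 is a bromide anion.

Open questions: how long are these two bonds at the saddle point, how far has each changed there, and which partner gives up electrons? The computed saddle point shows N9-C2 of length 1.92 Å and C2-Br8 at 2.47 Å in the transition structure. For comparison, the outer structures give C2-Br8 of length 1.94 Å at the path's reactant end and an N9-C2 distance of 1.48 Å at the product end of the path.

A note on terms: the charges and the Wiberg bond orders are from GFN2-xTB. The saddle point has an N9-C2 bond order of 0.40 at the transition state alongside a C2-Br8 bond order of 0.54. As for the electrons, the substrate has given up charge at the saddle point, and the bromomethane has taken up charge at the saddle point.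

Remaining question: how large is the barrier? The origin of both geometries and energies is OrbMol v2, a neural network potential. From here on, values are gas-phase free energy (Grimme's treatment of low modes, 1 atm and 298 K), measured from the separate molecules, except where stated. This step has a barrier that comes to 36.8 kcal/mol. The path started from one initial conformer. The potential stands in for ωB97M-V in def2-TZVPD.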